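As drawn in `C=[C:3](C)[C:1](=O)O.C[NH:6]N>>C[N:6](N)[C:1](=O)O.C=[CH:3]C`, a carboxyl group sits on C3, beside a methyl group and a methylene end joined to C3 by a double bond, and N6 carries a methyl group, an amino group and H6. In this step, as in every member of its class, a carbon-hydrogen bond forms, a carbon-nitrogen bond forms, a carbon-carbon bond breaks and a hydrogen-nitrogen bond breaks; the members are steps that start from two molecules, all from a public data set and recomputed here. Of a structure only the changing bonds, and which of them have an atom in common, decide on membership; 10 non-hydrogen atoms is the largest member's size.

What are the two molecules? The one with the carbon-carbon double bond is methacrylic acid, and C1 is its carboxyl carbon, bearing a doubly bonded oxygen and a hydroxyl group. Its partner is methylhydrazine, in which N6 is the methylated nitrogen and the other nitrogen carries two hydrogens.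

Which bonds change, and between which atoms? Two bonds break, C1-C3 and N6-H6, and two form, N6-C1 and H6-C3. At the saddle point, C1, C3, H6 and N6 form a ring of four atoms.

What comes out? The new N6-C1 bond gives a carbamic acid, whose N6 bears the methyl group, the amino group and the carboxyl carbon. The new H6-C3 bond gives propene, whose C3 bears the former H6, the methyl group and the methylene end.

Both barriers are electronic energies in the gas phase, counted from the separated molecules, on geometries from B3LYP-D3(BJ)/def2-SVP. At B3LYP-D3(BJ)/def2-SVP this step's barrier is 57.6 kcal/mol, at ωB97M-V/def2-TZVP 64.9 kcal/mol: a move by +7.3 kcal/mol. The 90 steps of its class computed alike show +7.3 kcal/mol in the median for that change, eight of ten between +3.6 kcal/mol and +8.7 kcal/mol: this step lies inside that span. For a next step of this class computed alike, add the class's median to its barrier at B3LYP-D3(BJ)/def2-SVP and allow 3.7 kcal/mol either way for the barrier at ωB97M-V/def2-TZVP: of the steps counted, eight of ten or more bear that out. If nothing is added, this step's barrier at B3LYP-D3(BJ)/def2-SVP is 7.3 kcal/mol off the one at ωB97M-V/def2-TZVP; the class's median added gives a sum of 64.9 kcal/mol, 0.0 kcal/mol away: within the allowance. This step is itself among the 90 steps counted.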